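A: How high is the barrier to turning the pentafluorophenyl ring in this molecule?

B: Start with the drawing: `COc1ccc(S([N:3]2CCc3[c:4]2[c:2]([cH:5]cc3)-[c:9]2[c:8]([F:10])c(F)c(F)c([c:7]2[F:6])F)(=O)=O)cc1`. The ring turns about C9-C2, which joins it to the indoline core, and N3 carries the methoxyphenylsulfonyl group.

A: What kind of motion is that?

B: No bond forms or breaks: this is a biaryl-type turn through the plane.

A: Where do the numbers come from?

B: Behind the energies and geometries stands a neural network potential, OrbMol v2.

A: What stands around the axis?

B: Of the four atoms beside the axis, C8 bears a fluorine, C7 bears a fluorine, C4 belongs to a fused ring and C5 bears a hydrogen. In the flat form C8 lines up with C5, and C7 with C4.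

A: The forecaster, working from the drawing alone, found every flanking position except C5 occupied and judged F10 passing H5 a modest clash. The deciding edge looked to be the other one, where F6 had to pass N3 and its arylsulfonyl group, which still pointed towards the fluorinated ring despite the splayed angle at C4. To relieve that, the forecaster reasoned, N3 would pyramidalize, the sulfonyl group would swing out of the indoline plane, the saturated ring would pucker, and C9-C2 would stretch as the exocyclic bonds at C2 and C9 bent apart. Fluorine seemed small enough to rule out a locked biaryl, yet the deformation looked costly, and it also gave up conjugation between the nitrogen and its ring. The start form seemed to gain from the electron-poor ring stacking on the methoxyphenyl ring or lying near the sulfonyl oxygens, an attraction lost in the flat form. That stacking and the unequal edges suggested a start with the rings strongly twisted but short of perpendicular.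

B: Now the calculation, beginning with the shape. In the first minimum the twist about C9-C2 is about 60°, at the saddle point 14°, in the second minimum about 60°. The torsion angle C8-C9-C2-C4 is 163° at the saddle.

A: What happens at the edges of the ring?

B: At the saddle point, where C8 meets C5, F10···H5 is down to 1.98 Å. Where C7 passes C4, F6···N3 closes to 2.52 Å in the transition structure. At the saddle point C9-C2 reads 1.51 Å; it is 1.48 Å in the first minimum and 1.48 Å in the second minimum. At the saddle point the angle C9-C2-C5 comes to 118°; it is 121° in the first minimum and 121° in the second minimum.

A: And the energy?

B: The measure is gas-phase electronic energy, from the starting form. The turn costs a barrier of 20.5 kcal/mol. The barrier is that of a single initial conformer.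

A: How did the forecast fare?

B: For the barrier the forecast came to 20.0 kcal/mol, 0.5 kcal/mol too low. The guess of 70° for the twist at the start was about 10° too wide. The potential mimics ωB97M-V/def2-TZVPD.

A: How do the two end forms stand against each other?

B: The end minus the start comes to 0.0 kcal/mol, and the two count as level.

A: What about turning the other way?

B: A turn in the opposite sense is equivalent in the drawing, as one ring is symmetric about the axis, and was not computed.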